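Begin at the reactant end of the path, and trust only what the drawing shows: `CCC[S@@:3](=[O:1])[S:7][CH2:8]C>>CCC[S:3][OH:1].C[CH:8]=[S:7]`. As drawn, from left to right, this step is a syn elimination of a thiosulfinate over five centres, giving a thiocarbonyl compound and a sulfenic acid.

Read the left side atom by atom. S3 carries the propyl chain, the oxygen O1 in a double bond and the sulfur S7. S7 is joined to C8, and C8 carries a methyl group and the hydrogen H8. On the right side, the former H8 is bonded to O1, O1 is singly bonded to S3, and S7 stands in a double bond to C8. One bond forms: H8-O1. Two bonds break: H8-C8 and S7-S3. Meanwhile C8-S7 rises to a double bond and S3-O1 drops to a single bond. H8, O1, S3, S7 and C8 are the five atoms of the ring at the transition state.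

The drawing gives the two ends of the step; the way between them has to come from the calculation. Its terms come next. Here the level is B3LYP-D3(BJ)/def2-SVP in the gas phase, energies are told in electronic energy and a barrier is measured from the minimum at the reactant end of the path, save where something else is named. For the bonds, the bond orders are of Wiberg's kind, in the IAO basis.

How far does H8 stand from O1 near the reactant end, and what order does S7-S3 carry there? 2% into the stretch of the path in which the bonds change, the electronic energy at B3LYP-D3(BJ)/def2-SVP in the gas phase stands at 1.2 kcal/mol above the minimum at the reactant end of the path; H8-O1 is 1.97 Å long (bond order 0.05), H8-C8 is 1.11 Å long (0.89), S7-S3 is 2.31 Å long (0.70).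

Where does the transition state lie? The transition state is reached at 55% of the stretch of the path in which the bonds change. And how far have the bond changes come there? Judged by how far the bond changes have come at the transition state, 56% on average (under 40% early, over 60% late), the transition state is central; the per cent of the stretch says where it lies on the way, which is another measure.

How high is that transition state? The calculation gives a 16.9 kcal/mol barrier above the minimum at the reactant end of the path, in electronic energy at B3LYP-D3(BJ)/def2-SVP in the gas phase. Beside it stands a 28.1 kcal/mol barrier above the minimum at the reactant end of the path, in electronic energy at ωB97M-V/def2-TZVP//B3LYP-D3(BJ)/def2-SVP in the gas phase.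

A sceptic turns next to H8, the one atom that changes partners. Do H8-C8 and H8-O1 change one after the other? Along the path H8-C8 and H8-O1 change together. And does either of the two stand in front at the transition state? At the transition state, H8-C8 and H8-O1 are about equally far along.

What remains of H8-C8 and S7-S3 on the far side of the transition state, and how short has H8-O1 become? 99% into the stretch of the path in which the bonds change, the electronic energy at B3LYP-D3(BJ)/def2-SVP in the gas phase stands at 10.2 kcal/mol above the minimum at the reactant end of the path; H8-O1 is 0.99 Å long (bond order 0.79), H8-C8 is 1.94 Å long (0.08), S7-S3 is 2.87 Å long (0.16). For the whole step the calculation finds a 9.2 kcal/mol reaction energy between the minima at the two ends of the path, in electronic energy at B3LYP-D3(BJ)/def2-SVP in the gas phase. Oxidised sulfur needs a larger basis than def2-SVP. On the same geometries the more reliable ωB97M-V/def2-TZVP gives this step a reaction energy of +17.9 kcal/mol.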